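Put this step on the board and read it with me: `C[C:3](C)([CH:8]=[CH2:1])[O:5][c:4]1c(S(=O)(=O)Nc2cc(C3(C#N)CCC3)cc(C(=O)O)c2O)c[cH:10][c:11](Br)[cH:2]1>>C[C:3](C)=[CH:8][CH2:1][C@@H:2]1[C:4](=[O:5])C(S(=O)(=O)Nc2cc(C3(C#N)CCC3)cc(C(=O)O)c2O)=C[CH:10]=[C:11]1Br`. Seeing these structures, the forecaster reasoned that the ring would carry the cost, since a benzene ring on the left would become a cyclohexadienone on the right.

What can you read off yourself? O5 joins C3 to the ring carbon C4, C2 is a ring neighbour of C4, and C1 is the far end of the vinyl group on C3. C3 also bears two methyl groups. C1-C2 forms and C3-O5 breaks. On the right, C2 carries C1 and one hydrogen, and O5-C4 becomes a double bond. C8-C3 turns into a double bond too, while C1-C8 drops to a single bond. In the ring, C4-C2 and C2-C11 drop to single bonds, and C11-C10 becomes double. As drawn, the step is a Claisen rearrangement of an allyl aryl ether.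

How high should the barrier be? The forecaster reasoned that several features should bring it below the value for the unsubstituted parent. It reasoned that tertiary C3 could hold partial positive charge as an allyl-cation-like fragment. It thought the sulfonyl group ortho to O5 should make the aryloxy fragment a better leaving partner. The forecaster expected the bromine next to C2 to work against attack there, and it judged the lowering to outweigh that.

What should the transition state look like? The forecaster pictured the allyl and aryloxy fragments held together by two long partial bonds. It reasoned that the tertiary centre should ease cleavage, and that C3-O5 should stretch further than in the parent. It expected C1-C2 to stay longer still beside the bromine.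

Now turn to the calculation. Both geometries and energies come from a neural network potential, OrbMol v2. The measure is gas-phase electronic energy, from the starting minimum.

How high does the barrier lie, then? The calculation shows a barrier of 32.1 kcal/mol; the blind guess of 31.0 kcal/mol for the barrier lay 1.1 kcal/mol too low. Next comes a reaction energy of 9.1 kcal/mol from one end of the path to the other. A single starting conformer lies behind the barrier.

What do the bonds look like at the transition state? Bond orders are Wiberg's, computed with GFN2-xTB. The two drawn bonds carry a bond order of 0.19 for C3-O5 at the saddle point and a bond order of 0.30 for C1-C2. In the ring, you find a bond order of 1.17 for C4-C2, a bond order of 1.29 for C2-C11 and a bond order of 1.49 for C11-C10. Outside the ring, the computed structure has a bond order of 1.49 for O5-C4, a bond order of 1.40 for C8-C3 and a bond order of 1.51 for C1-C8.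

How far does C3-O5 stretch? The optimised structure shows C3-O5 of length 1.47 Å at the path's reactant end, against C3-O5 at 2.25 Å at the saddle. The forecast of 2.40 Å for C3-O5 was 0.15 Å too long.

And C1-C2, the new bond? You can set C1-C2 at 1.57 Å at the product end of the path beside C1-C2 of length 2.22 Å at the saddle. The guess of 2.50 Å for C1-C2 turned out 0.28 Å too long. The potential was trained to match ωB97M-V with def2-TZVPD. The energy of the saddle point was lowered by three tenths of a kcal/mol, a shift fitted to DFT on steps of this kind.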